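Two bonds are at stake in `CCOC(=O)c1ccc[c:1]([O:8][C:4](SC)=[S:2])c1>>CCOC(=O)c1ccc[c:1]([S:2][C:4](SC)=[O:8])c1`: C1-O8 breaks and C1-S2 forms. C1 is a carbon of the benzene ring, and the same ring carries the ester group. C4 keeps its methylthio group on both sides of the arrow, and O8 and S2 stay bonded to C4 on both sides as well. As drawn, O8-C4 rises to a double bond and C4-S2 drops to a single bond.

The step drawn here, read from left to right, is a 1,3 shift of an aryl group from oxygen to sulfur in O-aryl thiono compounds.

How high is the saddle point between these two structures? One saddle point can be quoted as several numbers: which kind of energy stands behind each of them, and from which zero is each counted?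

The bare electronic energy is the place to start. Energies are given in electronic energy at ωB97M-V/def2-TZVP//B3LYP-D3(BJ)/def2-SVP in the gas phase and a barrier is counted from the reactant at its lowest located minimum, unless something else is named. For this rearrangement the calculation finds a barrier that comes to 41.5 kcal/mol in electronic energy above the reactant at its lowest located minimum at ωB97M-V/def2-TZVP//B3LYP-D3(BJ)/def2-SVP in the gas phase.

What happens once the vibrations of the molecule enter the count? Zero-point energy is the energy of vibration that a molecule retains even in its lowest vibrational state. With that term included, the saddle point of this step stands at a barrier that comes to 39.8 kcal/mol in electronic energy with zero-point energy above the reactant at its lowest located minimum at ωB97M-V/def2-TZVP//B3LYP-D3(BJ)/def2-SVP in the gas phase. Going from electronic energy to electronic energy with zero-point energy at B3LYP-D3(BJ)/def2-SVP in the gas phase lowers the barrier, counted from the reactant at its lowest located minimum, by 1.7 kcal/mol.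

Enthalpy is the next kind of energy to place. The step has a barrier that comes to 39.8 kcal/mol in enthalpy above the reactant at its lowest located minimum at ωB97M-V/def2-TZVP//B3LYP-D3(BJ)/def2-SVP in the gas phase. Going from electronic energy to enthalpy at B3LYP-D3(BJ)/def2-SVP in the gas phase lowers the barrier, counted from the reactant at its lowest located minimum, by 1.7 kcal/mol.

And the free energy? In its harmonic form the calculation arrives at a barrier that comes to 40.7 kcal/mol in free energy (harmonic, 1 atm) above the reactant at its lowest located minimum at ωB97M-V/def2-TZVP//B3LYP-D3(BJ)/def2-SVP in the gas phase. Going from electronic energy to free energy (harmonic, 1 atm) at B3LYP-D3(BJ)/def2-SVP in the gas phase moves the barrier, counted from the reactant at its lowest located minimum, by 0.8 kcal/mol: the two values count as about the same.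

A different treatment of the low modes brings a barrier that comes to 40.1 kcal/mol in free energy (low modes after Grimme, 1 atm) above the reactant at its lowest located minimum at ωB97M-V/def2-TZVP//B3LYP-D3(BJ)/def2-SVP in the gas phase. Going from electronic energy to free energy (low modes after Grimme, 1 atm) at B3LYP-D3(BJ)/def2-SVP in the gas phase lowers the barrier, counted from the reactant at its lowest located minimum, by 1.4 kcal/mol.

The standard state remains to be changed. The harmonic treatment then has a barrier that comes to 40.7 kcal/mol in free energy (harmonic, 1 M) above the reactant at its lowest located minimum at ωB97M-V/def2-TZVP//B3LYP-D3(BJ)/def2-SVP in the gas phase. The treatment of the low modes named above has a barrier that comes to 40.1 kcal/mol in free energy (low modes after Grimme, 1 M) above the reactant at its lowest located minimum at ωB97M-V/def2-TZVP//B3LYP-D3(BJ)/def2-SVP in the gas phase.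

Where does the count begin? The left side of the arrow holds one molecule, so no pair of partners comes into it. Up to here the zero has been that molecule at its lowest located minimum. The path also starts from a minimum of its own, and the count from there yields a barrier that comes to 41.5 kcal/mol in electronic energy above the minimum at the reactant end of the path at ωB97M-V/def2-TZVP//B3LYP-D3(BJ)/def2-SVP in the gas phase.

Where does the step lead?

The rearrangement has a reaction energy that comes to -14.8 kcal/mol in electronic energy between the minima at the two ends of the path at ωB97M-V/def2-TZVP//B3LYP-D3(BJ)/def2-SVP in the gas phase.

The calculation also gives a reaction energy that comes to -13.3 kcal/mol in electronic energy between the minima at the two ends of the path at B3LYP-D3(BJ)/def2-SVP in the gas phase.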